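Look first at what sits around the reacting atoms. The reaction, drawn for the hydroxymethyl member, is `OC[C:9]([CH2:6][O:3][CH:7]=[CH2:5])=[CH2:4]>>OC[C:9](=[CH2:6])[CH2:4][CH2:5][CH:7]=[O:3]`. Read along the chain, the reacting atoms run from C5 through C7 to O3, then on to C6, C9 and C4. C5 and C4 are the two methylene ends, and C5-C4 is the new bond that forms, while O3-C6 breaks. C7-O3 rises to a double bond, C5-C7 drops to a single bond, C6-C9 rises to a double bond and C9-C4 drops to a single bond. Apart from hydrogens, the one group on this chain stands on C9. C9 lies between C4 and C6, next to the forming bond on one side and next to the breaking bond on the other, and is itself on neither. One member, `C=COCC(=C)CO`, carries a hydroxymethyl group there. The other, `C=COCC(=C)c1ccc(C(C)=O)cc1`, carries a 4-acetylphenyl group. In both, the reacting atoms form a ring of six atoms at the transition state, in a boat shape.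

The forecaster reasoned that the 4-acetylphenyl group would be conjugated with the C9-C4 double bond in the reactant and would give up part of that conjugation at the transition state. It reasoned that this loss would cost a little. The forecaster judged that the hydroxymethyl group would have no conjugation to lose. It thought that O3 would gather negative charge as O3-C6 broke, and that the hydroxyl could reach O3 and help the transition state more than the reactant minimum. The forecaster concluded that the hydroxymethyl member would have the lower barrier and guessed a size for the gap between the two.

The setting, unless another is named: electronic energy, ωB97M-V/def2-TZVP//B3LYP-D3(BJ)/def2-SVP, the gas phase, with a barrier measured from the reactant at its lowest located minimum. On the order of the two barriers, the blind forecast that the hydroxymethyl member would have the lower barrier does not hold: the barrier in electronic energy above the reactant at its lowest located minimum at ωB97M-V/def2-TZVP//B3LYP-D3(BJ)/def2-SVP in the gas phase for the hydroxymethyl member, 36.8 kcal/mol, is higher than that for the 4-acetylphenyl member, 35.6 kcal/mol. The blind forecast of 2.0 kcal/mol for the gap by which the hydroxymethyl member would lie below the other, both barriers taken in electronic energy above the reactant at its lowest located minimum at ωB97M-V/def2-TZVP//B3LYP-D3(BJ)/def2-SVP in the gas phase, came out 3.2 kcal/mol too large. Between the two members, the barrier in electronic energy above the reactant at its lowest located minimum at ωB97M-V/def2-TZVP//B3LYP-D3(BJ)/def2-SVP in the gas phase of the 4-acetylphenyl member lies 1.2 kcal/mol below that of the hydroxymethyl member.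

Now to the transition states, one bond at a time. By bond order is meant the Wiberg bond order in the IAO basis, by charge the IAO charge, at B3LYP-D3(BJ)/def2-SVP. C6 stands next to C9. The bond to ask about next is O3-C6. The share of its change in bond order that O3-C6 has made at the transition state of the 4-acetylphenyl member, 53%, is smaller than that at the transition state of the hydroxymethyl member, 59%. How do the two drawn bonds stand against each other inside each molecule? O3-C6 is further along than C5-C4 at the transition state of the hydroxymethyl member, and O3-C6 is further along than C5-C4 at the transition state of the 4-acetylphenyl member.

Then comes C5-C4, with C4 on the other side of C9, and the charges on the carbon ends. The two members are about the same in the share of its change in bond order that C5-C4 has made, the charge on C5, the charge on C6 and the charge on C4, all at the transition state. Where on the path does the saddle point sit? The transition state is central in both members.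

Both products end with a carbonyl at C7 and a double bond between C9 and C6. The reaction energy in electronic energy between the reactant and the product, each at its lowest located minimum at ωB97M-V/def2-TZVP//B3LYP-D3(BJ)/def2-SVP in the gas phase for the hydroxymethyl member, -19.1 kcal/mol, is lower than that for the 4-acetylphenyl member, -17.4 kcal/mol. One more pair of barriers remains: the barrier in electronic energy above the reactant at its lowest located minimum at B3LYP-D3(BJ)/def2-SVP in the gas phase for the hydroxymethyl member, 30.5 kcal/mol, and that for the 4-acetylphenyl member, 30.7 kcal/mol, are about the same.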